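Notes to self on the carbon dioxide extrusion from `C#COC(=O)NN`, labelled `C#[C:5][O:7][C:3](=O)[NH:2]N`.

On seeing the structures, the forecaster thought of a shift of nitrogen from the carbonyl carbon to the alkyne carbon, with carbon dioxide leaving. What the drawing shows: N2 is bonded to C3, C3 to O7, and O7 to C5, the alkyne carbon. The products are `O=[C:3]=[O:7]` and `C#[C:5][NH:2]N`. To get there, N2-C5 forms, O7-C5 breaks and N2-C3 breaks. The reacting atoms N2, C3, O7 and C5 make a ring of four atoms at the transition state.

Now the forecaster's line of thought. The forecaster reasoned that a four-centre cyclic rearrangement would be forced through a cramped geometry with poor orbital overlap. It expected the barrier to be set mainly by that constraint, and it expected favourable products to give no relief from it. A few helping features were weighed as well. The forecaster argued that the alkyne carbon could take up the attack of the nitrogen lone pair through its in-plane pi bond. The neighbouring amino nitrogen was thought to make N2 a decent nucleophile. The carbonyl at C3 was expected to ease the cleavage as it becomes linear carbon dioxide. The forecaster concluded that the constraints of the four-membered arrangement would still count for more than these helps.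

On geometry, the forecaster pictured the nitrogen swinging across the ring from C3 to C5. Both breaking bonds should then be substantially stretched from their normal values at the saddle point. On the position, the forecaster reasoned that a favourable reaction energy and synchronous bond changes in a cramped ring would balance out, so the transition state should sit in the middle of the path.

Over to the calculation, geometry before energy. I start with the bond from oxygen to the alkyne carbon. The optimised structures have O7-C5 at 1.30 Å at the reactant end of the path and O7-C5 at 1.46 Å at the transition state. The forecast of 1.90 Å for O7-C5 is 0.44 Å longer than the calculated value. Next, the bond from nitrogen to the carbonyl carbon. Here the computed geometries show N2-C3 at 1.36 Å at the reactant end of the path and N2-C3 at 1.49 Å at the transition state. For this distance, the forecast of 1.95 Å for N2-C3 is 0.46 Å longer than the calculated value. The new bond completes the ring, with N2-C5 at 1.71 Å and N2-C5 at 1.35 Å at the product end of the path.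

A convention to remember when rereading: by bond order is meant the Wiberg bond order in the IAO basis, by charge the IAO charge, at B3LYP-D3(BJ)/def2-SVP. At the saddle point the calculation finds a bond order of 0.57 for N2-C5 at the transition state, and the ring bond that becomes part of carbon dioxide shows a bond order of 1.14 for C3-O7. For the two breaking bonds, the bond order of O7-C5 at the transition state, 0.82, and that of N2-C3, 0.85, are about the same. How far has each bond come? N2-C5 has made 48% of its change in bond order at the transition state. O7-C5 has made 28% of its change in bond order, and N2-C3 has made 30% of its change in bond order. As a summary figure, the three forming and breaking bonds have made 35% of their change in bond order on average. Where the saddle point sits on the path: the blind forecast that the transition state would be central does not hold: the transition state is early.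

Two more facts on the course of the reaction for my own reference. The path has a single stage. As for the sequence at nitrogen, along the path N2-C3 lags behind N2-C5.

Charges, reactant against saddle point, for the migrating nitrogen only. The calculation has N2 with a charge of -0.24 e at the reactant end of the path and N2 with a charge of -0.13 e at the transition state.

Finally the energies, with the convention up front: unless something else is named, an energy here is an electronic energy at ωB97M-V/def2-TZVP on geometries from B3LYP-D3(BJ)/def2-SVP in the gas phase, and a barrier is counted from the minimum at the reactant end of the path. The overall balance comes out as a -20.8 kcal/mol reaction energy in electronic energy between the minima at the two ends of the path at ωB97M-V/def2-TZVP//B3LYP-D3(BJ)/def2-SVP in the gas phase. The climb to the four-membered saddle point is a 46.3 kcal/mol barrier in electronic energy above the minimum at the reactant end of the path at ωB97M-V/def2-TZVP//B3LYP-D3(BJ)/def2-SVP in the gas phase. The blind forecast of 52.0 kcal/mol for the barrier in electronic energy above the minimum at the reactant end of the path at ωB97M-V/def2-TZVP//B3LYP-D3(BJ)/def2-SVP in the gas phase lies 5.7 kcal/mol over the calculated value.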